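On seeing `C[O:7][CH:1]([CH:6]=[C:9]=O)[C:2](=[O:5])O` and its product `C[O:7][C:2]1(O)[CH:1]=[CH:6][C:9](=O)[O:5]1`, the forecaster thought of a methoxy shift and a lactone closure taking place in one event. The drawn structures fix what has to happen. C9-O5 forms and closes a five-membered ring through C2, O5, C9, C6 and C1. C1-O7 breaks, and C2-O7 forms, so that the methoxy oxygen moves to the neighbouring carbon. C2 ends up carrying the hydroxyl group, the ring oxygen and the methoxy group.

The forecaster reasoned that attack of the acid's carbonyl oxygen on the ketene carbon would be the easy part. It reasoned that ketenes should accept oxygen nucleophiles readily, and that the chain would keep the acid group close. The costly part, in the forecaster's view, would be the shift of an alkoxy group between adjacent carbons. The forecaster pictured the migrating oxygen bridging the two carbons, and it thought that such a bridge would demand charge separation in an isolated molecule. Some relief was expected from the developing double bond next to the migration origin, but the forecaster concluded that the barrier should still be high. For the geometry, the forecaster assumed that the bridging oxygen would lie roughly midway between its two carbons, so that the breaking bond should be clearly stretched. The forecaster argued that a ketene would be approached from some distance, so that the ring-closing contact should still be long. With breaking and forming both expected to be about midway, the forecaster judged that the transition state would be central.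

The calculation locates a saddle point with a single imaginary frequency of 426i cm-1, in which the reacting atoms form a ring of six. For the breaking bond, which starts with C1-O7 at 1.43 Å at the reactant end of the path, the calculation gives C1-O7 at 1.87 Å at the transition state. On this length: the forecast of 1.95 Å for C1-O7 is 0.08 Å longer than the calculated value and counts as a hit. For the ring-closing bond the calculation gives C9-O5 at 1.66 Å. On this length: the forecast of 2.00 Å for C9-O5 is 0.34 Å longer than the calculated value. The third bond is the one that receives the migrating oxygen, and here C2-O7 at the transition state, 2.01 Å, is longer than C9-O5, 1.66 Å.

How far has each bond come at this point? A convention is needed for that: by bond order is meant the Wiberg bond order in the IAO basis, by charge the IAO charge, at B3LYP-D3(BJ)/def2-SVP. According to the calculation, C1-O7 stands at 58% of its change in bond order at the transition state, and C9-O5 stands at 55% of its change in bond order. For the methoxy oxygen's new bond, C2-O7 stands at 24% of its change in bond order. As to the sequence, along the path C1-O7 changes before C2-O7, and the path has a single stage. The calculation also gives an average: on average the three forming and breaking bonds stand at 46% of their change in bond order at the transition state. On the position of the saddle point: the blind forecast that the transition state would be central holds: the transition state is central.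

The energies remain, and their convention comes with them: unless something else is named, an energy here is an electronic energy at ωB97M-V/def2-TZVP on geometries from B3LYP-D3(BJ)/def2-SVP in the gas phase, and a barrier is counted from the minimum at the reactant end of the path. Across the whole step the calculation gives a reaction energy of -17.9 kcal/mol in electronic energy between the minima at the two ends of the path at ωB97M-V/def2-TZVP//B3LYP-D3(BJ)/def2-SVP in the gas phase. For the climb to the saddle point the calculation gives a 32.4 kcal/mol barrier in electronic energy above the minimum at the reactant end of the path at ωB97M-V/def2-TZVP//B3LYP-D3(BJ)/def2-SVP in the gas phase. On the height of the barrier: the blind forecast of 40.0 kcal/mol for the barrier in electronic energy above the minimum at the reactant end of the path at ωB97M-V/def2-TZVP//B3LYP-D3(BJ)/def2-SVP in the gas phase lies 7.6 kcal/mol over the calculated value.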